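`CC(=O)[N-:3]/[N+:5](C)=[N:2]/C.FC(F)(F)[C:4]#[CH:7]`

The question: what becomes of N2-C4, N3-C7, N2-N5 and C4-C7 in `CC(=O)[N-:3]/[N+:5](C)=[N:2]/C.FC(F)(F)[C:4]#[CH:7]>>CC(=O)[N:3]1[N:5](C)[N:2](C)[C:4](C(F)(F)F)=[CH:7]1`, how far is the barrier of this step corrected, and what margin goes with a further reaction of its class?

As drawn, from left to right, this step is a 1,3-dipolar cycloaddition of an azimine to an alkyne.

N2-C4 and N3-C7 are the two bonds to be made; neither exists in the reactants. N2-N5 and C4-C7 are the two that change their order, and no bond breaks outright.

The azimine is an open chain of three nitrogen atoms: N3, N5 and N2. N3 stands at one end of the chain, carries an acetyl group and the negative formal charge, and is joined to N5 by a single bond. N5 is the middle atom, with a methyl group and the positive formal charge. N2 stands at the other end, carries a methyl group and is joined to N5 by a double bond. The alkyne has two carbon atoms joined by a triple bond: C4 carries a trifluoromethyl group and C7 carries a hydrogen.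

Each end of the nitrogen chain takes up one alkyne carbon. N2 bonds to C4, the carbon with the trifluoromethyl group, and N3 bonds to C7, the carbon with the hydrogen. N2-N5 drops to a single bond. C4-C7, a triple bond in the alkyne, is a double bond in the product.

New in the product is a five-membered ring of three nitrogen and two carbon atoms, closed by the two new bonds and free of formal charges. N3 now bears its acetyl group and two ring bonds, N2 its methyl group and two ring bonds, while C4 and C7 keep their substituents on the new ring double bond.

B3LYP-D3(BJ)/def2-SVP, gas phase, for energies, geometries and harmonic frequencies alike; in this class two molecules meet at the saddle point, and both barriers count from the separated molecules.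

Zero-point energy is what a molecule's vibrations keep at absolute zero; a barrier takes in its change from starting point to saddle point.

A correction of +1.3 kcal/mol leads from 2.0 kcal/mol in electronic energy to 3.3 kcal/mol with zero-point energy.

338 reactions of the class are counted: their median correction is +1.0 kcal/mol, and four of five run from +0.7 kcal/mol to +1.3 kcal/mol.

A margin of 0.3 kcal/mol around the electronic barrier plus 1.0 kcal/mol took in at least four in five of these reactions: keep it for a further reaction.

2.0 kcal/mol plus 1.0 kcal/mol makes 3.0 kcal/mol; computed: 3.3 kcal/mol; the gap, 0.3 kcal/mol, lies inside the margin.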